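Start with what the two paths share. Both begin from the same pair of molecules, `C[C:9]#[N+:2][CH2-:4]` and `CCO[C:1]#[CH:7]`. In the molecule on the left, N2 stands between C9, which carries the methyl group, and C4, the methylene end, with a formal positive charge on N2 and a formal negative charge on C4. In the molecule on the right, C1 bears the ethoxy group, C7 bears a hydrogen, and a triple bond joins the two. You therefore have one substituted carbon and one unsubstituted carbon in each molecule: C9 and C4 on the left, C1 and C7 on the right.

Two new carbon-carbon bonds form on each path. Each product is a five-membered ring. Keep C1 and C7 in view: they stay joined in both rings, and so do N2 and C4.

Where, then, is the fork? It lies in which end meets which. On the substituted carbon at unsubstituted carbon path, `C[C:9]#[N+:2][CH2-:4].CCO[C:1]#[CH:7]>>CCO[C:1]1=[CH:7][C:9](C)=[N:2][CH2:4]1`, C9-C7 and C4-C1 form. On the substituted carbon at substituted carbon path, `C[C:9]#[N+:2][CH2-:4].CCO[C:1]#[CH:7]>>CCO[C:1]1=[CH:7][CH2:4][N:2]=[C:9]1C`, C9-C1 and C4-C7 form. Compare the two rings. In `CCO[C:1]1=[CH:7][CH2:4][N:2]=[C:9]1C` the carbons bearing the methyl and ethoxy groups, C9 and C1, are neighbours; in `CCO[C:1]1=[CH:7][C:9](C)=[N:2][CH2:4]1`, C7 stands between them. Two questions are now open. Which pairing comes to the smaller barrier, and what differs between the two transition states?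

Go to the saddle points, and take one convention with you: charges are IAO charges and bond orders are Wiberg bond orders in the IAO basis, at B3LYP-D3(BJ)/def2-SVP. How far along is each path when it gets there? The transition state is early in both paths. Now take the two new bonds on the substituted carbon at unsubstituted carbon path. Does one of them run in front? At the transition state of the substituted carbon at unsubstituted carbon path, C4-C1 and C9-C7 are about equally far along. What about the two carbons of the triple bond? That saddle point shows C7 with a charge of -0.35 e at the transition state of the substituted carbon at unsubstituted carbon path and C1 with a charge of 0.11 e. On the other path, the same two carbons show C7 with a charge of -0.38 e at the transition state of the substituted carbon at substituted carbon path and C1 with a charge of 0.13 e.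

How high are the two barriers? Here is the convention for every energy you meet from now on: unless something else is named, an energy here is an electronic energy at ωB97M-V/def2-TZVP on geometries from B3LYP-D3(BJ)/def2-SVP in the gas phase and a barrier is counted from the separated molecules. Going by the calculation, from the substituted carbon at substituted carbon path to the substituted carbon at unsubstituted carbon path the barrier in electronic energy above the separated molecules at ωB97M-V/def2-TZVP//B3LYP-D3(BJ)/def2-SVP in the gas phase goes up by 1.1 kcal/mol, from 7.1 kcal/mol to 8.2 kcal/mol. The substituted carbon at substituted carbon path is favoured over the substituted carbon at unsubstituted carbon path, of the paths computed.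

What sets the two transition states apart? Begin with what they have in common: the two paths are about the same in the mean share of their change in bond order that the two forming bonds have made, the charge on C4 and the synchronicity, all at the transition state. Look next at C9, the carbon with the methyl group: the charge on C9 at the transition state of the substituted carbon at unsubstituted carbon path, 0.04 e, is more negative than that at the transition state of the substituted carbon at substituted carbon path, 0.07 e.

And the two rings at the end of the paths? The reaction energy in electronic energy between the separate, relaxed molecules of the two sides at ωB97M-V/def2-TZVP//B3LYP-D3(BJ)/def2-SVP in the gas phase on the substituted carbon at unsubstituted carbon path, -108.5 kcal/mol, is lower than that on the substituted carbon at substituted carbon path, -107.0 kcal/mol. A final comparison remains for you to weigh against the gap you have already seen: the barrier in electronic energy above the separated molecules at B3LYP-D3(BJ)/def2-SVP in the gas phase on the substituted carbon at unsubstituted carbon path, 6.2 kcal/mol, is higher than that on the substituted carbon at substituted carbon path, 4.7 kcal/mol.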